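Let's start with the labels in `C=C/[CH:7]=[N+:9](/C)[O-:4].CC(=O)N[C:3](C)=[CH2:8]>>C=C[C@H:7]1[N:9](C)[O:4][CH2:8][C@:3]1(C)NC(C)=O`. Which bonds have to be made, and which broken? Two bonds form, C7-C3 and O4-C8. Broken outright? Nothing, as drawn. C7-N9 drops to a single bond, and C3-C8 drops to a single bond.

Now read the partners. On the first, C7 carries the vinyl group, N9 carries a methyl group, and O4 is the negatively charged end. On the second, C3 carries a methyl group and the amide nitrogen, and C8 is a methylene end. In the product, C7, N9, O4, C8 and C3 make up a five-membered ring.

As drawn, from left to right, this step is a 1,3-dipolar cycloaddition of a nitrone to an alkene.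

The calculation locates an exo saddle point, where the reacting atoms form a ring of five atoms. That saddle point and the minima on both sides were optimised at B3LYP-D3(BJ)/def2-SVP, and every other level you meet today is a single point on those structures. What do you want to know? How high is the barrier at the level of the geometry, and what is the reaction energy? How far do those numbers differ at the other levels?

What follows is electronic energy at B3LYP-D3(BJ)/def2-SVP in the gas phase, with each barrier counted from the complex of the two partners, wherever nothing else is named. Start with the level of the geometry: the calculation finds a 22.5 kcal/mol barrier in electronic energy above the complex of the two partners at B3LYP-D3(BJ)/def2-SVP in the gas phase. Beside it stands a reaction energy that comes to -7.8 kcal/mol in electronic energy between the minima at the two ends of the path at B3LYP-D3(BJ)/def2-SVP in the gas phase.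

Now the single points. Same basis set, another functional: here you get a 20.2 kcal/mol barrier in electronic energy above the complex of the two partners at PBE0-D3(BJ)/def2-SVP//B3LYP-D3(BJ)/def2-SVP in the gas phase. The other end of the path comes with a reaction energy that comes to -15.6 kcal/mol in electronic energy between the minima at the two ends of the path at PBE0-D3(BJ)/def2-SVP//B3LYP-D3(BJ)/def2-SVP in the gas phase. What is the shift? From B3LYP-D3(BJ)/def2-SVP to PBE0-D3(BJ)/def2-SVP//B3LYP-D3(BJ)/def2-SVP the barrier, counted from the complex of the two partners, falls by 2.3 kcal/mol; both barriers are in electronic energy in the gas phase.

Next, same functional, another basis set. This single point yields a 23.4 kcal/mol barrier in electronic energy above the complex of the two partners at PBE0-D3(BJ)/def2-TZVP//B3LYP-D3(BJ)/def2-SVP in the gas phase, and with it comes a reaction energy that comes to -12.6 kcal/mol in electronic energy between the minima at the two ends of the path at PBE0-D3(BJ)/def2-TZVP//B3LYP-D3(BJ)/def2-SVP in the gas phase. And the shift this time? From B3LYP-D3(BJ)/def2-SVP to PBE0-D3(BJ)/def2-TZVP//B3LYP-D3(BJ)/def2-SVP the barrier, counted from the complex of the two partners, moves by 0.9 kcal/mol: the two values count as about the same; both barriers are in electronic energy in the gas phase.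

Keep that basis set and take another functional. Now you read a 26.5 kcal/mol barrier in electronic energy above the complex of the two partners at M06-2X/def2-TZVP//B3LYP-D3(BJ)/def2-SVP in the gas phase, paired with a reaction energy that comes to -13.5 kcal/mol in electronic energy between the minima at the two ends of the path at M06-2X/def2-TZVP//B3LYP-D3(BJ)/def2-SVP in the gas phase. Against the level of the geometry, from B3LYP-D3(BJ)/def2-SVP to M06-2X/def2-TZVP//B3LYP-D3(BJ)/def2-SVP the barrier, counted from the complex of the two partners, rises by 4.0 kcal/mol; both barriers are in electronic energy in the gas phase.

One functional remains. Its single point gives a 27.7 kcal/mol barrier in electronic energy above the complex of the two partners at ωB97X-D/def2-TZVP//B3LYP-D3(BJ)/def2-SVP in the gas phase, and you write next to it a reaction energy that comes to -12.1 kcal/mol in electronic energy between the minima at the two ends of the path at ωB97X-D/def2-TZVP//B3LYP-D3(BJ)/def2-SVP in the gas phase. The shift, once again? From B3LYP-D3(BJ)/def2-SVP to ωB97X-D/def2-TZVP//B3LYP-D3(BJ)/def2-SVP the barrier, counted from the complex of the two partners, rises by 5.2 kcal/mol; both barriers are in electronic energy in the gas phase. Endo and exo go by the alkene's methyl group here, and not by its amide group.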